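Which groups sit at the reacting atoms of `C[B:9](C)[O:4][C:3](C1CC1)=[CH2:2].C[CH:1]=[O:8]>>C[B:9](C)[O:8][C@H:1](C)[CH2:2][C:3](C1CC1)=[O:4]`? C3 bears a cyclopropyl group, B9 bears two methyl groups, and C1 bears one methyl group.

As drawn, from left to right, this step is an aldol addition of a boron enolate to an aldehyde over a ring of six in which boron passes from the enolate's oxygen to the aldehyde's.

What are the two molecules on the reactant side? `[CH2:2]=[C:3]([O:4][B:9](C)C)C1CC1` is the boron enolate. Its methylene end C2 is double-bonded to C3, and O4 links C3 to B9. `C[CH:1]=[O:8]` is acetaldehyde, with C1 double-bonded to O8.

What stands on the product side? There is one molecule, `C[B:9](C)[O:8][C@H:1](C)[CH2:2][C:3](=[O:4])C1CC1`. It is a ketone with its carbonyl group at C3, and its carbonyl oxygen is O4. A methylene group, C2, joins C3 to C1, and O8 links C1 to B9.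

Which bonds are new and which are gone? Two bonds are new on the product side: C2-C1, between the methylene end of the enolate and the aldehyde carbon, and B9-O8, between boron and the aldehyde oxygen. One bond is gone: O4-B9, between boron and the enolate oxygen.

Which of the remaining bonds change as drawn? C3-O4 rises to a double bond. C2-C3 drops to a single bond, and O8-C1 drops to a single bond.

Is a stereocentre drawn? C1 is one on the product side, drawn as a single configuration. Neither reactant has one.

The class is one in which two molecules become one; the level is B3LYP-D3(BJ)/def2-SVP in the gas phase, for geometries and harmonic frequencies too; each reaction energy is the difference between the separate, relaxed molecules of the two sides: what the product side has, less what the reactant side has; 298.15 K, every species an ideal gas at 1 atm; the entropy term means minus the temperature times the entropy of the product side less that of the reactant side, so lost entropy shows as a plus. For this step the calculation gives a reaction energy of -33.1 kcal/mol in electronic energy and of -16.7 kcal/mol in free energy: its correction is +16.4 kcal/mol. By itself the entropy term is +13.2 kcal/mol: of two molecules' translation and rotation only one molecule's is left in the product; the remaining +3.2 kcal/mol of the correction comes from zero-point energy and thermal enthalpy. For the 30,148 computed steps of whatever class in which two molecules become one, the largest with 28 non-hydrogen atoms, the median correction is +18.1 kcal/mol, four in five from +16.0 kcal/mol to +19.8 kcal/mol; for a step whose class is not counted, that gives the rule by the count of molecules: electronic reaction energy plus 18.1 kcal/mol, margin 2.1 kcal/mol. That margin comes from the classes counted, most of them cycloadditions, and does not hold for every class: many steps that join two molecules add only about 15 kcal/mol. Narrowed to this class (70 counted steps) the median correction is +16.3 kcal/mol and four in five fall between +15.0 kcal/mol and +16.9 kcal/mol; the step told here stands inside that range. To estimate the reaction energy in free energy of a further step of this class, add 16.3 kcal/mol to its electronic reaction energy and allow a margin of 1.3 kcal/mol (how far that range reaches from its median: at least four in five of the counted steps stay within that margin); the two margins come from how far the corrections scatter; the error of the level itself is in neither. Worked on this step, the rule by the count of molecules gives -15.0 kcal/mol; the calculation has -16.7 kcal/mol; the two lie 1.7 kcal/mol apart, inside the count's margin of 2.1 kcal/mol. By the class's median, -33.1 kcal/mol plus 16.3 kcal/mol, the estimate for this step is -16.8 kcal/mol: a gap of 0.1 kcal/mol to the computed -16.7 kcal/mol, inside the class's margin of 1.3 kcal/mol; on this step the class's rule is the closer of the two.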